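`C[Si:1](C)(C)[N:2](c1ccc(Br)cc1)[CH:8]=[O:5]`

Three groups sit on N2 in `C[Si:1](C)(C)[N:2](c1ccc(Br)cc1)[CH:8]=[O:5]`: a trimethylsilyl group attached through Si1, a para-bromophenyl ring, and a formyl group attached through C8. For a synthetic chemist this is a formanilide with silicon on its nitrogen. C8 carries one hydrogen and a double bond to O5, and O5 has no other partner. The product side is `C[Si:1](C)(C)[O:5]/[CH:8]=[N:2]/c1ccc(Br)cc1`: here O5 carries Si1 and C8, while C8 carries its hydrogen and a double bond to N2, whose other partner is the para-bromophenyl ring. As drawn, from left to right, this step is a 1,3-shift of a silyl group from nitrogen to oxygen. Each side is a single molecule, and both are built from the same atoms. The new bond on the product side is Si1-O5, and the bond that is gone is Si1-N2. C8-O5 drops to a single bond. N2-C8 rises to a double bond. The four reacting atoms form a chain in the reactant, running Si1, N2, C8, O5, with silicon at one end and oxygen at the other. In the product the chain runs Si1, O5, C8, N2, with nitrogen now at the far end from silicon.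

All energies are electronic energies in the gas phase; one set of geometries, optimised at B3LYP-D3(BJ)/def2-SVP, serves both levels; a reaction energy is the difference between the reactant and the product, each at its lowest located minimum. At B3LYP-D3(BJ)/def2-SVP this step's reaction energy is 2.0 kcal/mol; at ωB97M-V/def2-TZVP it is 0.3 kcal/mol: a shift of -1.7 kcal/mol. Among the 201 steps counted for this class, the median shift is -1.7 kcal/mol, with eight of ten between -2.9 kcal/mol and -1.3 kcal/mol; this step, one of those counted, lies inside that span. Given a further step of the class, take 1.7 kcal/mol off the value at B3LYP-D3(BJ)/def2-SVP, and the result estimates that step's reaction energy at ωB97M-V/def2-TZVP; 1.2 kcal/mol is the margin (how far that span reaches from its median); that margin is on the change of level alone; in this class the margin exceeds half of the median shift (1.2 kcal/mol against 1.7 kcal/mol): eight of ten counted steps shift the same way, by anything from -2.9 kcal/mol to -1.3 kcal/mol, so the rule gives the direction rather than the size. Worked on this step, 2.0 kcal/mol less 1.7 kcal/mol makes 0.3 kcal/mol: the value at ωB97M-V/def2-TZVP, to the tenth; taken over unchanged, the value at B3LYP-D3(BJ)/def2-SVP would lie 1.7 kcal/mol from the one at ωB97M-V/def2-TZVP.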